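Which bonds have to be made and broken? In `CC[CH2:5][O:2][C:1](N)=O>>CC[CH:5]=[O:2].N[CH:1]=O`, C1-H5 has to form, and C5-H5 and C1-O2 have to break. A carbon-hydrogen bond forms, a carbon-hydrogen bond breaks, a carbon-oxygen bond breaks and a carbon-oxygen single bond becomes a double bond: this pattern the step shares with the other members of its class, steps that start from one molecule, all from two public data sets, all recomputed alike. The sorting looks at the changing bonds and at which of them share an atom, at nothing beyond in the molecule; the members hold up to 9 non-hydrogen atoms.

What is the starting molecule? It is propyl carbamate, and O2 links its two reacting carbons. C1 is the carbamate carbon: besides O2 it bears an amino group and a doubly bonded oxygen. C5 is the carbon at the oxygen end of the propyl chain, with two further carbons beyond it: besides O2 it bears an ethyl group, a second hydrogen and H5.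

How are the reacting atoms joined on the way across? C1, O2, C5 and H5 form a ring of four atoms at the saddle point, with H5 passing from C5 to C1. C5-O2 rises to a double bond.

What comes out? Two molecules leave the step. One is propanal, where C5 now bears the ethyl group, one hydrogen and a double bond to O2. The other is formamide, where C1 now bears the former H5, the amino group and the doubly bonded oxygen.

Both barriers are electronic energies in the gas phase, counted from the minimum at the reactant end of the path, on geometries from B3LYP-D3(BJ)/def2-SVP. The barrier of this step: 87.7 kcal/mol at B3LYP-D3(BJ)/def2-SVP; 88.3 kcal/mol at ωB97M-V/def2-TZVP; the move, +0.6 kcal/mol. Eight of ten of the 64 steps of its class computed alike show a move between +1.3 kcal/mol and +4.9 kcal/mol, with a median of +2.5 kcal/mol: this step lies under the lower end of that span. The barrier at ωB97M-V/def2-TZVP of a next step computed alike is estimated by its barrier at B3LYP-D3(BJ)/def2-SVP with the class's median added, give or take 2.4 kcal/mol: in the class itself that held for eight of ten or more of the steps. Left as it stands, this step's 87.7 kcal/mol at B3LYP-D3(BJ)/def2-SVP lies 0.6 kcal/mol from its barrier at ωB97M-V/def2-TZVP; adding the median gives 90.2 kcal/mol and leaves 1.9 kcal/mol: within the allowance; here the barrier at B3LYP-D3(BJ)/def2-SVP taken as it is lies nearer than the sum; that allowance is the span's longer side from the median: a step can lie beyond the end nearer the median and within the allowance. This step is itself among the 64 steps counted.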